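The bonds to be made and broken stand in `[CH:6]#[N+:9][CH2-:1].CC(C)(C)[C:2]#[C:4]C>>CC(C)(C)[C:2]1=[C:4](C)[CH:6]=[N:9][CH2:1]1`: C6-C4 and C1-C2 form, and no bond breaks outright. The step drawn here, read from left to right, is a 1,3-dipolar cycloaddition of a nitrile ylide to an alkyne. What are the two molecules? The ylide is a chain of three heavy atoms: C6 carries one hydrogen and a triple bond to N9, N9 carries the formal positive charge, and C1 is a methylene end with the formal negative charge. The alkyne has its triple bond between C2 and C4; C2 bears a tert-butyl group and C4 a methyl group. Which end goes to which carbon? As drawn, you join the methylene end C1 to the tert-butyl carbon C2, and the hydrogen-bearing C6 to the methyl carbon C4. What is new in the product? You now have a five-membered ring of C1, C2, C4, C6 and N9, with C4-C2 drawn as a double bond and a carbon-nitrogen double bond between C6 and N9, and the formal charges are gone. Electronic energies in the gas phase, barriers from the complex of the two partners; both levels on geometries from B3LYP-D3(BJ)/def2-SVP. 14.9 kcal/mol at B3LYP-D3(BJ)/def2-SVP, 16.2 kcal/mol at ωB97M-V/def2-TZVP: this step's barrier moves by +1.3 kcal/mol between the two. Over 42 steps of the class, computed alike, that change has a median of +1.2 kcal/mol; its middle eight tenths run from +0.4 kcal/mol to +1.8 kcal/mol: this step lies inside that span. To estimate the barrier at ωB97M-V/def2-TZVP of a next step computed alike, take its barrier at B3LYP-D3(BJ)/def2-SVP, add the median of the class and keep 0.8 kcal/mol as allowance; eight of ten or more of the counted steps lay inside. With nothing added this step's barriers at B3LYP-D3(BJ)/def2-SVP and at ωB97M-V/def2-TZVP lie 1.3 kcal/mol apart; adding the median gives 16.1 kcal/mol and leaves 0.1 kcal/mol: within the allowance. This step is one of the 42 steps counted.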